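`Fc1ccc([N:2]=[N+:8]=[N-:4])cc1.CCCC[C:6]#[CH:9]`

The bonds we have to make are N2-C6 and N4-C9, in the step we write on the board as `Fc1ccc([N:2]=[N+:8]=[N-:4])cc1.CCCC[C:6]#[CH:9]>>CCCC[c:6]1[n:2](-c2ccc(F)cc2)[n:8][n:4][cH:9]1`. As drawn, from left to right, this step is a 1,3-dipolar cycloaddition of an azide to an alkyne. Let us read the drawing slowly. N2 carries the fluorinated aryl ring, and N4 is the terminal nitrogen of the chain N2, N8, N4. C6 carries the butyl chain, and C9 carries the hydrogen. In the product the five atoms N2, N8, N4, C9 and C6 stand in one ring.

At the saddle point the reacting atoms form a ring of five atoms. We optimise that saddle point and the minima on both sides at B3LYP-D3(BJ)/def2-SVP, and every other level we use is a single point on those geometries. What is open? How high does the barrier stand at each level, what does each level give for the reaction energy, and how far does each barrier lie from the one at the geometry's own level?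

The level is B3LYP-D3(BJ)/def2-SVP in the gas phase, the energies are given in electronic energy and a barrier is counted from the separated molecules, unless something else is named. We start the column of barriers with a barrier of 13.8 kcal/mol at B3LYP-D3(BJ)/def2-SVP in the gas phase, in electronic energy, above the separated molecules. Beside it we write a barrier of 19.9 kcal/mol at B3LYP/def2-SVP//B3LYP-D3(BJ)/def2-SVP in the gas phase, in electronic energy, above the separated molecules. The next line carries a barrier of 18.1 kcal/mol at ωB97X-D/def2-SVP//B3LYP-D3(BJ)/def2-SVP in the gas phase, in electronic energy, above the separated molecules. Then comes a barrier of 21.3 kcal/mol at ωB97X-D/def2-TZVP//B3LYP-D3(BJ)/def2-SVP in the gas phase, in electronic energy, above the separated molecules. The line after that holds a barrier of 22.4 kcal/mol at M06-2X/def2-TZVP//B3LYP-D3(BJ)/def2-SVP in the gas phase, in electronic energy, above the separated molecules. The column closes with a barrier of 19.6 kcal/mol at ωB97M-V/def2-TZVP//B3LYP-D3(BJ)/def2-SVP in the gas phase, in electronic energy, above the separated molecules.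

Now the reaction energies, in the same order. We open this second column with a reaction energy of -71.0 kcal/mol at B3LYP-D3(BJ)/def2-SVP in the gas phase, in electronic energy, between the separate, relaxed molecules of the two sides. Beside it goes a reaction energy of -60.4 kcal/mol at B3LYP/def2-SVP//B3LYP-D3(BJ)/def2-SVP in the gas phase, in electronic energy, between the separate, relaxed molecules of the two sides. The next line carries a reaction energy of -78.7 kcal/mol at ωB97X-D/def2-SVP//B3LYP-D3(BJ)/def2-SVP in the gas phase, in electronic energy, between the separate, relaxed molecules of the two sides. Then comes a reaction energy of -71.2 kcal/mol at ωB97X-D/def2-TZVP//B3LYP-D3(BJ)/def2-SVP in the gas phase, in electronic energy, between the separate, relaxed molecules of the two sides. The line after that holds a reaction energy of -67.5 kcal/mol at M06-2X/def2-TZVP//B3LYP-D3(BJ)/def2-SVP in the gas phase, in electronic energy, between the separate, relaxed molecules of the two sides. This column closes with a reaction energy of -71.8 kcal/mol at ωB97M-V/def2-TZVP//B3LYP-D3(BJ)/def2-SVP in the gas phase, in electronic energy, between the separate, relaxed molecules of the two sides.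

How far does each barrier lie from the one at the geometry's own level? We go down the levels once again. To begin with, going from B3LYP-D3(BJ)/def2-SVP to B3LYP/def2-SVP//B3LYP-D3(BJ)/def2-SVP, in electronic energy in the gas phase, raises the barrier, counted from the separated molecules, by 6.1 kcal/mol. Next, going from B3LYP-D3(BJ)/def2-SVP to ωB97X-D/def2-SVP//B3LYP-D3(BJ)/def2-SVP, in electronic energy in the gas phase, raises the barrier, counted from the separated molecules, by 4.3 kcal/mol. Then, going from B3LYP-D3(BJ)/def2-SVP to ωB97X-D/def2-TZVP//B3LYP-D3(BJ)/def2-SVP, in electronic energy in the gas phase, raises the barrier, counted from the separated molecules, by 7.5 kcal/mol. On the next line, going from B3LYP-D3(BJ)/def2-SVP to M06-2X/def2-TZVP//B3LYP-D3(BJ)/def2-SVP, in electronic energy in the gas phase, raises the barrier, counted from the separated molecules, by 8.6 kcal/mol. And on the final line, going from B3LYP-D3(BJ)/def2-SVP to ωB97M-V/def2-TZVP//B3LYP-D3(BJ)/def2-SVP, in electronic energy in the gas phase, raises the barrier, counted from the separated molecules, by 5.8 kcal/mol.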